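`CC[C@@:6]1(c2ccc([N+](=O)[O-])cc2)[CH2:5][C:7](=O)[O:4]1`

Are C5-C6 and O4-C7 made or broken in the step `CC[C@@:6]1(c2ccc([N+](=O)[O-])cc2)[CH2:5][C:7](=O)[O:4]1>>CC[C:6](c1ccc([N+](=O)[O-])cc1)=[O:4].O=[C:7]=[CH2:5]`?

As drawn, from left to right, this step is a [2+2] cycloreversion of a beta-lactone to a ketene and a carbonyl compound.

What stands on the left? The single molecule `CC[C@@:6]1(c2ccc([N+](=O)[O-])cc2)[CH2:5][C:7](=O)[O:4]1` holds a four-membered ring of three carbons and one oxygen. Its ring runs from O4 to C7, on to C5, on to C6 and back to O4. O4 is the ring oxygen of the lactone, and C7 is the carbonyl carbon of that lactone.

What stands on the right? Two separate molecules stand there. One is the ketone `CC[C:6](=[O:4])c1ccc([N+](=O)[O-])cc1`, with its carbonyl group between C6 and O4. The other is the ketene `[CH2:5]=[C:7]=O`, with C5 and C7 doubly bonded.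

Which bonds are gone, and which are new? C5-C6 breaks and O4-C7 breaks, and these are opposite sides of the ring. The drawing shows no bond between two atoms that were unbonded on the left. C5-C7 rises to a double bond, and C6-O4 rises to a double bond.

What sits at the reacting atoms? C6 bears an ethyl group and a benzene ring with a nitro group in the para position. C6 is a stereocentre on the left and has lost that status in the ketone, where its carbon is trigonal. C5 is a bare methylene carbon with two hydrogens.

Energies, geometries and harmonic frequencies alike come from B3LYP-D3(BJ)/def2-SVP, gas phase; for both reaction energies the reactant side's energy is taken off the product side's: a difference between the separate, relaxed molecules of the two sides; the class is one in which one molecule becomes two; 298.15 K, every species an ideal gas at 1 atm. This step has an electronic reaction energy of 26.6 kcal/mol; in free energy it stands at 9.4 kcal/mol: a correction of -17.2 kcal/mol. One molecule ends as two, so vibration has turned into free motion: the entropy term alone comes to -13.7 kcal/mol; the rest of the correction, -3.5 kcal/mol, is zero-point energy and thermal enthalpy. Leaving the class aside and counting all 8,144 computed steps in which one molecule becomes two, none larger than 24 non-hydrogen atoms, -15.1 kcal/mol is the median correction, and from -17.1 kcal/mol to -13.3 kcal/mol lie four in five; where no class is known, take 15.1 kcal/mol off the electronic reaction energy and keep a margin of 2.0 kcal/mol. The margin is too narrow for some kinds of splitting, though, which take off about 18 kcal/mol. Narrowed to this class (167 counted steps) the median correction is -17.5 kcal/mol and four in five fall between -18.4 kcal/mol and -16.9 kcal/mol; the step told here stands inside that range. For a further step of the class: take 17.5 kcal/mol off its electronic reaction energy to obtain the one in free energy; margin 0.9 kcal/mol, as far as that range reaches from the median; the two margins come from how far the corrections scatter; the error of the level itself is in neither. On this step, by the count of molecules alone, 26.6 kcal/mol less 15.1 kcal/mol gives 11.5 kcal/mol, 2.1 kcal/mol from the computed 9.4 kcal/mol: outside the count's margin of 2.0 kcal/mol. Worked with the class's median, 26.6 kcal/mol less 17.5 kcal/mol comes to 9.1 kcal/mol, 0.3 kcal/mol from the computed 9.4 kcal/mol, inside the class's margin of 0.9 kcal/mol; the nearer estimate is the class's.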